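Question: in the step `CO/[CH:8]=[CH:3]/[CH2:4][SiH3:9]>>CO[C@H:8]([CH:3]=[CH2:4])[SiH3:9]`, where does the silyl group stand between C4 and C8 at the transition state, and what does the passage cost?

The step drawn here, read from left to right, is a 1,3-silyl shift of an allylsilane.

The answer starts from the drawn structures. In the reactant, Si9 sits on C4, a methylene carbon joined to C3, and C3 is double-bonded to C8, which carries the methoxy group. In the product, Si9 sits on C8, the carbon that holds the methoxy oxygen, and C3 and C4 make up a vinyl group. Si9-C8 forms and Si9-C4 breaks. C3-C8 drops to a single bond and C4-C3 rises to a double bond. Si9 has to travel from one end of a three-carbon chain to the other.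

Bond orders are Wiberg bond orders in the IAO basis and charges are IAO charges, at B3LYP-D3(BJ)/def2-SVP. Three matters are open. How long are the two bonds to silicon at the saddle point? Which of them has come further? Does charge shift on silicon and on the two end carbons on the way there?

The calculation locates a saddle point with a single imaginary frequency of 476i cm-1, and the path has a single stage. The end points of the path are Si9-C4 at 1.90 Å at the reactant end of the path and Si9-C8 at 1.93 Å at the product end of the path. The saddle point shows Si9-C8 at 2.29 Å and Si9-C4 at 2.36 Å at the transition state. The two bonds to silicon carry an Si9-C8 bond order of 0.28 and an Si9-C4 bond order of 0.23, and the carbon chain shows a C4-C3 bond order of 1.25 and a C3-C8 bond order of 1.25.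

Now the progress of each bond to silicon. Si9-C8 has made 30% of its change in bond order, and Si9-C4 has made 77% of its change in bond order. At the transition state, Si9-C8 is less advanced than Si9-C4. The two forming and breaking bonds have made 54% of their change in bond order on average at the transition state, and the transition state is central. The motion across the saddle point involves both bonds: Si9-C8 makes up 45% of the stretching of the two forming and breaking bonds in the imaginary mode, and Si9-C4 makes up 55% of the stretching of the two forming and breaking bonds in the imaginary mode.

Next, the charges. The calculation places 0.63 e on Si9 at the reactant end of the path and 0.72 e on Si9 at the transition state. The receiving end stands at 0.05 e on C8 at the reactant end of the path and -0.06 e on C8 at the transition state. The departing end stands at -0.50 e on C4 at the reactant end of the path and -0.50 e on C4 at the transition state.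

That leaves the cost of the passage. Energies are given in electronic energy at ωB97M-V/def2-TZVP//B3LYP-D3(BJ)/def2-SVP in the gas phase, unless something else is named, and a barrier is counted from the minimum at the reactant end of the path. The climb to the saddle point comes out as a 55.5 kcal/mol barrier in electronic energy above the minimum at the reactant end of the path at ωB97M-V/def2-TZVP//B3LYP-D3(BJ)/def2-SVP in the gas phase. The step closes with a reaction energy of 11.9 kcal/mol in electronic energy between the minima at the two ends of the path at ωB97M-V/def2-TZVP//B3LYP-D3(BJ)/def2-SVP in the gas phase.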